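Two bonds have to be made in `CC(C)[c:1]1[n:2][n:9][cH:11][n:7][n:5]1.[CH:10]#[CH:4]>>CC(C)[C@@:1]12[N:2]=[N:9][C@@H:11]([N:7]=[N:5]1)[CH:4]=[CH:10]2`: C1-C10 and C11-C4, and no bond breaks outright. Look at the six-membered ring on the left. The isopropyl group stands on C1 and a hydrogen on C11, and these two ring carbons lie opposite each other, with N2 and N9 on one side and N5 and N7 on the other. The two carbons of the alkyne, C10 and C4, span that gap. In the product, C1 and C11 are linked through three bridges of two atoms each: N2 and N9, N5 and N7, C10 and C4. Reading the drawing, N2-N9 and N5-N7 rise to double bonds, C1-N2, C1-N5, N7-C11 and N9-C11 each drop to a single bond, and C10-C4 drops to a double bond.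

The step drawn here, read from left to right, is a Diels-Alder reaction of an azine with an alkyne.

The saddle point and the minima on both sides were optimised at B3LYP-D3(BJ)/def2-SVP, and every other level here is a single point on those structures. How high is the barrier at the level that found the structures? What reaction energy goes with it? And what do the other levels give for the same saddle point?

Unless something else is named, barriers are counted from the separated molecules and given in electronic energy, in the gas phase, at B3LYP-D3(BJ)/def2-SVP. For the step as drawn, the calculation gives a 13.8 kcal/mol barrier at B3LYP-D3(BJ)/def2-SVP in the gas phase, in electronic energy, above the separated molecules. From the two starting molecules to the bridged product it arrives at a -41.8 kcal/mol reaction energy at B3LYP-D3(BJ)/def2-SVP in the gas phase, in electronic energy, between the separate, relaxed molecules of the two sides.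

Start the single points with B3LYP/6-31G(d). Here the step has a 19.7 kcal/mol barrier at B3LYP/6-31G(d)//B3LYP-D3(BJ)/def2-SVP in the gas phase, in electronic energy, above the separated molecules. The two sides of the drawing are separated by a -37.4 kcal/mol reaction energy at B3LYP/6-31G(d)//B3LYP-D3(BJ)/def2-SVP in the gas phase, in electronic energy, between the separate, relaxed molecules of the two sides. Going from B3LYP-D3(BJ)/def2-SVP to B3LYP/6-31G(d)//B3LYP-D3(BJ)/def2-SVP, in electronic energy in the gas phase, raises the barrier, counted from the separated molecules, by 5.9 kcal/mol.

Next comes ωB97X-D/def2-SVP, which keeps the basis set of the optimisation. This single point yields a 17.4 kcal/mol barrier at ωB97X-D/def2-SVP//B3LYP-D3(BJ)/def2-SVP in the gas phase, in electronic energy, above the separated molecules. For the whole step it yields a -43.7 kcal/mol reaction energy at ωB97X-D/def2-SVP//B3LYP-D3(BJ)/def2-SVP in the gas phase, in electronic energy, between the separate, relaxed molecules of the two sides. Going from B3LYP-D3(BJ)/def2-SVP to ωB97X-D/def2-SVP//B3LYP-D3(BJ)/def2-SVP, in electronic energy in the gas phase, raises the barrier, counted from the separated molecules, by 3.6 kcal/mol.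

Last, on the same structures, the step shows an 18.8 kcal/mol barrier at ωB97X-D/6-311+G(d,p)//B3LYP-D3(BJ)/def2-SVP in the gas phase, in electronic energy, above the separated molecules. Its two sides are separated by a -40.5 kcal/mol reaction energy at ωB97X-D/6-311+G(d,p)//B3LYP-D3(BJ)/def2-SVP in the gas phase, in electronic energy, between the separate, relaxed molecules of the two sides. Going from B3LYP-D3(BJ)/def2-SVP to ωB97X-D/6-311+G(d,p)//B3LYP-D3(BJ)/def2-SVP, in electronic energy in the gas phase, raises the barrier, counted from the separated molecules, by 5.0 kcal/mol.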